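In `[CH:5]#[N+:9][CH2-:7].NC(=O)[CH:4]=[CH2:2]>>NC(=O)[C@H:4]1[CH2:7][N:9]=[CH:5][CH2:2]1`, two bonds have to be made, C5-C2 and C7-C4, and no bond has to be broken outright, while C2-C4 drops to a single bond. The partner `[CH:5]#[N+:9][CH2-:7]` is a chain of three heavy atoms. Its terminal carbon C5 carries one hydrogen and is triple-bonded to N9, and N9 is singly bonded to C7, a methylene end. The formal charges are drawn as a plus on N9 and a minus on C7. The other partner, `NC(=O)[CH:4]=[CH2:2]`, is acrylamide. Its alkene joins C2, a terminal methylene carbon, to C4, which carries one hydrogen and the primary amide group, attached through the carbonyl carbon.

As drawn, from left to right, this step is a 1,3-dipolar cycloaddition of a nitrile ylide to an alkene.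

The new bond C5-C2 joins the ylide carbon with one hydrogen to the methylene end of the alkene. The new bond C7-C4 joins the methylene end of the ylide to the alkene carbon that holds the amide group. The product `NC(=O)[C@H:4]1[CH2:7][N:9]=[CH:5][CH2:2]1` is a five-membered ring, and read around the ring its atoms are C4, C7, N9, C5 and C2. In this ring N9 is doubly bonded to C5 and singly bonded to C7, and the two formal charges of the ylide are gone. N9 has two neighbours on both sides of the equation, C5 and C7, and carries neither hydrogen nor any other group. C5 keeps its single hydrogen, and C7 and C2 are methylene groups in the ring. C4 keeps its hydrogen and the amide group and is the stereocentre of the product as drawn. The carbonyl carbon of the amide group stands directly on C4, and the carbonyl oxygen and amide nitrogen stand one atom further out. Among C5, C7, C2 and C4, the amide group is thus the one substituent other than hydrogen, and it sits on C4.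

How far a bond has come means the share that it has made of its change in Wiberg bond order between the path's two ends; energies are electronic, at B3LYP-D3(BJ)/def2-SVP, in the gas phase, counted from the complex of the two partners. The step has a barrier of 4.3 kcal/mol and a reaction energy of -64.9 kcal/mol. The saddle point in numbers: C5-C2 2.31 Å (bond order 0.28) and C7-C4 2.67 Å (bond order 0.17). At the saddle point the two forming bonds have come 22% of their way on the mean; its class, 166 steps computed alike, has a median of 23%, with eight of ten from 17% to 27%: this step lies inside that span. Cut in two at their median reaction energy, -61.9 kcal/mol, these steps part so: the more downhill half has its saddle points at a median of 22%, the other half at 24%: in this class the bonds have come less far at the saddle points of the more downhill steps; this step is of the more downhill half. Over 87 classes computed alike the classes' saddle points lie at a median of 27% in the most downhill third of the classes, by their median reaction energies (-107.9 kcal/mol to -31.5 kcal/mol), of 39% in the middle third and of 51% in the third at the uphill end (-9.5 kcal/mol to +39.7 kcal/mol); this step's class, at -61.9 kcal/mol, stands in the first third; for related steps textbooks know this direction, the more downhill the earlier the saddle point, as the Hammond postulate. On a next step of this step's class allow for 6 points to either side of the class's median: eight of ten or more of its steps lie within that; less far the more downhill that next step is. For steps of this kind the more reliable ωB97M-V/def2-TZVP puts the reaction energy about 8 kcal/mol lower than B3LYP-D3(BJ)/def2-SVP does, which would make it about -73 kcal/mol for this step. At ωB97M-V/def2-TZVP the median reaction energy for this step's class would be about -70 kcal/mol in place of -61.9 kcal/mol.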